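`ClC=[C:5]=[O:2].O=[C:4]=[CH:3]C(F)(F)F`

A chlorine sits on the carbon next to C5 in `ClC=[C:5]=[O:2]`, and a trifluoromethyl group sits on C3 in `O=[C:4]=[CH:3]C(F)(F)F`. The two are drawn as joining to give `O=[C:4]1[O:2]/[C:5](=C/Cl)[C@H:3]1C(F)(F)F`. As drawn, from left to right, this step is a [2+2] cycloaddition of two ketenes to a 4-alkylidene beta-lactone (the diketene type).

The chlorine compound is a ketene with C5 as its central carbon: C5 is double-bonded to O2 on one side and to the chlorine-bearing carbon on the other, and that carbon also holds one hydrogen. The fluorinated compound is a ketene as well, with C4 as its central carbon, double-bonded to its own oxygen and to C3, which also holds one hydrogen. The product is a four-membered ring of three carbons and one oxygen. On the product side, C3-C5 is a new bond and C4-O2 is a new bond. C3-C4 drops to a single bond, and C5-O2 drops to a single bond. In the ring, O2 links C4 and C5, and C4 bears a carbonyl oxygen outside the ring. C5 carries the chlorine-bearing carbon by an outer double bond, drawn with a defined geometry. C3 is drawn as a stereocentre with one defined configuration.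

The two levels differ in how the energy is computed, not in the structures: the geometries are those of B3LYP-D3(BJ)/def2-SVP; each reaction energy is taken between the separate, relaxed molecules of the two sides; the comparison is of electronic energies in the gas phase. At B3LYP-D3(BJ)/def2-SVP this step's reaction energy is -32.5 kcal/mol; at B3LYP-D3(BJ)/def2-TZVP it is -24.9 kcal/mol, a shift of +7.6 kcal/mol. For this class (134 counted steps), the median shift is +6.4 kcal/mol and eight of ten fall between +5.9 kcal/mol and +7.2 kcal/mol; this step, not one of those counted, lies over that span. As to a further step of the class, the estimate of the reaction energy at B3LYP-D3(BJ)/def2-TZVP is the value at B3LYP-D3(BJ)/def2-SVP plus 6.4 kcal/mol, allowing 0.8 kcal/mol, that span's farthest reach from its median; the margin is on the shift between the two levels alone, not on how accurate either level is. Worked on this step, -32.5 kcal/mol plus 6.4 kcal/mol makes -26.1 kcal/mol; the calculation at B3LYP-D3(BJ)/def2-TZVP has -24.9 kcal/mol, 1.2 kcal/mol away, outside the margin. With the geometries unchanged, a better level, ωB97M-V/def2-TZVP, gives this step a reaction energy of -31.4 kcal/mol.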